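`COC(=O)[N-:2][N+:8](C)=[CH2:3].C/[CH:6]=[CH:1]/C>>COC(=O)[N:2]1[N:8](C)[CH2:3][C@@H:6](C)[C@@H:1]1C`

`COC(=O)[N-:2][N+:8](C)=[CH2:3].C/[CH:1]=[CH:6]/C=O>>COC(=O)[N:2]1[N:8](C)[CH2:3][C@H:6](C=O)[C@H:1]1C`

Each of the two reactions drawn here, read from left to right, is a 1,3-dipolar cycloaddition of an azomethine imine to an alkene.

Both reactions start from the same azomethine imine, a neutral molecule that carries formal charges. In its three-atom chain, the methylene carbon C3 is double-bonded to the positively charged N8, and N8 is joined to the negatively charged N2. N8 also carries a methyl group, and N2 carries a methoxycarbonyl group. The partner in each reaction is a trans alkene with the double bond C6-C1, and C1 bears a methyl group. Two bonds form in each reaction: C3-C6 and N2-C1. The C3-N8 bond drops to a single bond, as does the C6-C1 bond, and the formal charges on N2 and N8 disappear. The one group that is changed stands on C6: a methyl group in the methyl member, whose alkene is a butene, and a formyl group in the formyl member, whose alkene is crotonaldehyde. C6 gains the new bond to C3, which places the changed group directly on a reacting atom. Each product is a pyrazolidine, a saturated five-membered ring of two adjacent nitrogens and three carbons. It keeps the methoxycarbonyl group on N2, the methyl group on N8 and both alkene substituents on C6 and C1.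

Either member's barrier starts from the separated molecules; every barrier below is an electronic energy in the gas phase; no structure is optimised anew for either level: the geometries are those of B3LYP-D3(BJ)/def2-SVP; gaps of 1.0 kcal/mol or less are left uncalled. Where a member can go endo or exo, its exo transition state is the one taken; the endo paths are not compared here. The methyl member's barrier stands at 9.7 kcal/mol and the formyl member's at 4.2 kcal/mol at M06-2X/def2-TZVP; between the two lies a gap of 5.5 kcal/mol, the formyl member being the lower. For the methyl member the barrier at ωB97M-V/def2-TZVP is 8.5 kcal/mol, for the formyl member it is 2.9 kcal/mol; the gap is 5.6 kcal/mol, and the lower barrier is the formyl member's. Set against M06-2X/def2-TZVP, ωB97M-V/def2-TZVP moves the methyl member's barrier by -1.2 kcal/mol and the formyl member's by -1.3 kcal/mol; with its sign, as the formyl member's barrier less the methyl member's, the gap reads -5.5 kcal/mol and then -5.6 kcal/mol: a move of 0.1 kcal/mol. Taking the counted pairs of the class together, 242 pairs of 267 reactions, barriers move by 0.7 kcal/mol in the median, gaps by 0.2 kcal/mol, each taken without its sign; in eight of ten pairs the gap moves by 0.4 kcal/mol at most; where the gap is called at M06-2X/def2-TZVP, in 189 pairs, the order holds at ωB97M-V/def2-TZVP in 182, turns in none and is too close to call in 7; this pair is one of those counted. Should a further pair of this class come up, the estimate of the gap at ωB97M-V/def2-TZVP is the gap at M06-2X/def2-TZVP, to within 0.4 kcal/mol in eight cases of ten; a barrier by itself moves by 0.7 kcal/mol in the median, at least twice as far as a gap (0.2 kcal/mol); these numbers leave aside how near either level comes to the truth. For this pair the gap's move is 0.1 kcal/mol: within the 0.4 kcal/mol that covers eight cases of ten; the formyl member has the lower barrier at M06-2X/def2-TZVP and at ωB97M-V/def2-TZVP alike: the order holds.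

How often such an estimate holds was counted on some computed cases of the class; for further cases it may hold less often.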